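`O=C(c1cccc([C:9]#[N+:7][S-:6])c1)C(F)(F)F.CO[CH:4]=[CH2:2]`

Two bonds have to be made, C9-C2 and S6-C4, and you can read both off the reaction as drawn: `O=C(c1cccc([C:9]#[N+:7][S-:6])c1)C(F)(F)F.CO[CH:4]=[CH2:2]>>CO[C@H:4]1[S:6][N:7]=[C:9](c2cccc(C(=O)C(F)(F)F)c2)[CH2:2]1`. Is anything broken? Nothing is lost outright: C2-C4 drops to a single bond, and C9-N7, drawn triple on the left, is drawn double on the right. Which end of the alkene goes where? The methylene end, C2, bonds to C9, and C4, the carbon with the methoxy group, bonds to S6. Now count the atoms in the product: C4, S6, N7, C9 and C2, so a five-membered ring closes. The formal plus on N7 and the formal minus on S6 are both gone from the drawn product, and the benzene ring with its trifluoroacetyl group stays on C9 throughout.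

The step drawn here, read from left to right, is a 1,3-dipolar cycloaddition of a nitrile sulfide to an alkene.

Where does the geometry come from? The saddle point and the minima on both sides were optimised at B3LYP-D3(BJ)/def2-SVP, and each other level you meet here is a single point on those geometries. That leaves you two questions. What does each change of level do to the barrier, and how high is the barrier at each level? One convention before any energy: barriers are counted from the separated molecules; unless something else is named they are given in electronic energy, in the gas phase, at B3LYP-D3(BJ)/def2-SVP.

Begin with the change of basis set: set against B3LYP-D3(BJ)/def2-SVP, B3LYP-D3(BJ)/6-31G(d)//B3LYP-D3(BJ)/def2-SVP moves the barrier, counted from the separated molecules, by 0.0 kcal/mol, which counts as about the same, both in electronic energy in the gas phase. The remaining level carries another functional name on that same basis set, and for this saddle point set against B3LYP-D3(BJ)/def2-SVP, M06-2X/6-31G(d)//B3LYP-D3(BJ)/def2-SVP raises the barrier, counted from the separated molecules, by 4.7 kcal/mol, both in electronic energy in the gas phase.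

And the barriers themselves? In this calculation, with the saddle point and the minima on both sides kept as optimised at B3LYP-D3(BJ)/def2-SVP, the barrier in electronic energy above the separated molecules in the gas phase comes to 2.3 kcal/mol at B3LYP-D3(BJ)/def2-SVP, 2.2 kcal/mol at B3LYP-D3(BJ)/6-31G(d) and 7.0 kcal/mol at M06-2X/6-31G(d).

Now look at the other end of the path, the closed ring set against the two starting molecules. How much energy does this step release at the level of the geometry? There you find a reaction energy in electronic energy between the separate, relaxed molecules of the two sides at B3LYP-D3(BJ)/def2-SVP in the gas phase that comes to -45.0 kcal/mol. The single points on the same structures give a reaction energy in electronic energy between the separate, relaxed molecules of the two sides at B3LYP-D3(BJ)/6-31G(d)//B3LYP-D3(BJ)/def2-SVP in the gas phase that comes to -46.1 kcal/mol. The remaining level gives a reaction energy in electronic energy between the separate, relaxed molecules of the two sides at M06-2X/6-31G(d)//B3LYP-D3(BJ)/def2-SVP in the gas phase that comes to -50.4 kcal/mol.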